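The forecaster could see the structures, the bonds that change, the level and the medium, and it could see no number of the calculation. So what stands on the page? The step as drawn is `CS[C:5](=[S:1])[O:2][C@@:7]1(C(C)=O)CCCC[CH2:6]1>>CS[C:5]([SH:1])=[O:2].CC(=O)[C:7]1=[CH:6]CCCC1`. The step drawn here, read from left to right, is a Chugaev elimination.

Read the left side atom by atom. C7 is a member of a six-membered carbon ring, and it carries an acetyl group and O2. O2 links C7 to C5. C5 carries a methylthio group and is double-bonded to S1. C6, a ring neighbour of C7, carries H6. One bond forms and two break: H6-S1 forms, H6-C6 breaks and C7-O2 breaks. Across the arrow C6-C7 rises to a double bond, O2-C5 rises to a double bond and C5-S1 drops to a single bond. One product is `CS[C:5](=[O:2])[SH:1]`, in which the former H6 sits on S1 and O2 is a carbonyl oxygen on C5. The other is `CC(=O)C1=CCCCC1`, in which the acetyl group stands on one end of the new double bond.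

All of that is bookkeeping. How high is the climb, how long are the changing bonds at the saddle point, and how far has the change gone there? The drawing alone answers none of this, and a forecast has to reason its way across the gap.

The forecaster reasoned that S1 would reach over to H6 and that C7-O2 would loosen and break in the same cyclic movement. It reasoned that a tertiary C7 would let go of O2 readily. It expected the new double bond to stand in conjugation with the ketone, and it expected that to lower the barrier somewhat. It assumed that the acetyl group would give no help to positive charge on C7. It thought that sulfur would be a soft and large acceptor, and that the partial bond to H6 would be long at the transition state. The forecaster concluded with a figure for the barrier and with lengths for C7-O2 and H6-S1, and it pictured a transition state roughly midway between reactant and product.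

Each of these claims now needs its own number. Does one saddle point carry the whole change? The calculation locates one with a single imaginary frequency of 245i cm-1, and the path has a single stage. The reacting atoms H6, S1, C5, O2, C7 and C6 form a ring of six atoms at the transition state.

How high does that saddle point stand? What follows is electronic energy at ωB97M-V/def2-TZVP on geometries from B3LYP-D3(BJ)/def2-SVP in the gas phase wherever nothing else is named, with each barrier counted from the reactant at its lowest located minimum. The calculation gives a barrier in electronic energy above the reactant at its lowest located minimum at ωB97M-V/def2-TZVP//B3LYP-D3(BJ)/def2-SVP in the gas phase that comes to 29.6 kcal/mol. The blind forecast of 32.0 kcal/mol for the barrier in electronic energy above the reactant at its lowest located minimum at ωB97M-V/def2-TZVP//B3LYP-D3(BJ)/def2-SVP in the gas phase lies 2.4 kcal/mol over the calculated value. And what separates the two ends of the step? The computed balance is a reaction energy of -1.0 kcal/mol in electronic energy between the separate, relaxed molecules of the two sides at ωB97M-V/def2-TZVP//B3LYP-D3(BJ)/def2-SVP in the gas phase.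

Now the distances, beginning with the bond that forms. It ends with an H6-S1 distance of 1.35 Å at the product end of the path, and the optimised saddle point has an H6-S1 distance of 1.94 Å at the transition state. The forecast of 1.70 Å for H6-S1 is 0.24 Å shorter than the calculated value.

What about the bond that ties the ring to O2? The path opens with a C7-O2 distance of 1.47 Å at the reactant end of the path, and the saddle point has a C7-O2 distance of 2.15 Å at the transition state. The forecast of 2.05 Å for C7-O2 is 0.10 Å shorter than the calculated value and counts as a hit.

One bond remains to be examined. The path opens with an H6-C6 distance of 1.10 Å at the reactant end of the path, and the saddle point has an H6-C6 distance of 1.19 Å at the transition state.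

A distance still leaves open how much of a bond survives, so what do the bond orders say? By bond order is meant the Wiberg bond order in the IAO basis, by charge the IAO charge, at B3LYP-D3(BJ)/def2-SVP. The bond order of C7-O2 at the transition state, 0.25, is smaller than that of H6-C6, 0.67. For the forming bond the saddle point carries an H6-S1 bond order of 0.22 at the transition state. The three bonds around the ring that shift between single and double stand at a C6-C7 bond order of 1.23, an O2-C5 bond order of 1.49 and a C5-S1 bond order of 1.30.

Does the oxygen that departs from C7 show it in its charge? O2 carries -0.32 e on O2 at the reactant end of the path, and the saddle point brings -0.45 e on O2 at the transition state.

And the motion across the saddle point? Of the stretching of the three forming and breaking bonds in the imaginary mode, C7-O2 makes up 50%, and of the stretching of the three forming and breaking bonds in the imaginary mode, H6-S1 makes up 40%.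

What of the sequence along the path? Along the path H6-C6 lags behind C7-O2, and along the path H6-S1 lags behind C7-O2. Along the path H6-C6 and H6-S1 change together.

How far has each bond come at the saddle point? C7-O2 has made 71% of its change in bond order at the transition state. For the two bonds at H6, H6-S1 has made 22% of its change in bond order, and H6-C6 has made 28% of its change in bond order. On average the three forming and breaking bonds stand at 40% of their change in bond order.

Where does the saddle point stand between the two ends? The blind forecast that the transition state would be central holds: the saddle point is central.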